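Notes for later. On `O=[C:5]=[CH:7]Cl` the carbon C7 carries a chlorine and a hydrogen and is double-bonded to C5, and C5 also carries a doubly bound oxygen. On `CC(C)[CH:9]=[O:4]` the carbon C9 carries an isopropyl group and a hydrogen and is double-bonded to O4. In the step `O=[C:5]=[CH:7]Cl.CC(C)[CH:9]=[O:4]>>CC(C)[C@H:9]1[C@@H:7](Cl)[C:5](=O)[O:4]1`, two bonds form: C7-C9 and C5-O4. C7-C5 drops to a single bond, and C9-O4 drops to a single bond. The other oxygen stays on C5 as a carbonyl group. As drawn, `CC(C)[C@@H:9]1[O:4][C:5](=O)[C@@H:7]1Cl` is a four-membered ring of C9, C7, C5 and O4, with the chlorine on C7 and the isopropyl group on C9.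

The saddle point and the minima on both sides were optimised at B3LYP-D3(BJ)/def2-SVP in gas phase; every other level here is a single point on those geometries. Three questions for this step. How high is the saddle point at the level that found it? What does each other level give for it? And how far does each of those numbers stand from the first one?

Unless something else is named, an energy here is an electronic energy at B3LYP-D3(BJ)/def2-SVP in the gas phase, and a barrier is counted from the separated molecules. The calculation has a barrier in electronic energy above the separated molecules at B3LYP-D3(BJ)/def2-SVP in the gas phase that comes to 13.3 kcal/mol.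

Now the single points. The first brings a barrier in electronic energy above the separated molecules at B3LYP/6-31G(d)//B3LYP-D3(BJ)/def2-SVP in the gas phase that comes to 17.5 kcal/mol. The second gives a barrier in electronic energy above the separated molecules at PBE0-D3(BJ)/def2-SVP//B3LYP-D3(BJ)/def2-SVP in the gas phase that comes to 11.5 kcal/mol. Third in the row comes a barrier in electronic energy above the separated molecules at ωB97M-V/def2-TZVP//B3LYP-D3(BJ)/def2-SVP in the gas phase that comes to 17.0 kcal/mol. The fourth closes the row with a barrier in electronic energy above the separated molecules at ωB97X-D/6-311+G(d,p)//B3LYP-D3(BJ)/def2-SVP in the gas phase that comes to 18.7 kcal/mol.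

Now the reaction energies, in the same sequence, opening with the level of the geometries. The row starts from a reaction energy of -38.4 kcal/mol in electronic energy between the separate, relaxed molecules of the two sides at B3LYP-D3(BJ)/def2-SVP in the gas phase. Next stand a reaction energy of -33.2 kcal/mol in electronic energy between the separate, relaxed molecules of the two sides at B3LYP/6-31G(d)//B3LYP-D3(BJ)/def2-SVP in the gas phase and a reaction energy of -46.2 kcal/mol in electronic energy between the separate, relaxed molecules of the two sides at PBE0-D3(BJ)/def2-SVP//B3LYP-D3(BJ)/def2-SVP in the gas phase. The row ends with a reaction energy of -38.5 kcal/mol in electronic energy between the separate, relaxed molecules of the two sides at ωB97M-V/def2-TZVP//B3LYP-D3(BJ)/def2-SVP in the gas phase and a reaction energy of -38.1 kcal/mol in electronic energy between the separate, relaxed molecules of the two sides at ωB97X-D/6-311+G(d,p)//B3LYP-D3(BJ)/def2-SVP in the gas phase.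

Back to the saddle point and the last question: how far does each single point stand from the level of the geometries? Taking the levels in the same sequence, in electronic energy in the gas phase, the change from B3LYP-D3(BJ)/def2-SVP to B3LYP/6-31G(d)//B3LYP-D3(BJ)/def2-SVP raises the barrier, counted from the separated molecules, by 4.2 kcal/mol. Next, in electronic energy in the gas phase, the change from B3LYP-D3(BJ)/def2-SVP to PBE0-D3(BJ)/def2-SVP//B3LYP-D3(BJ)/def2-SVP lowers the barrier, counted from the separated molecules, by 1.7 kcal/mol. For the third, in electronic energy in the gas phase, the change from B3LYP-D3(BJ)/def2-SVP to ωB97M-V/def2-TZVP//B3LYP-D3(BJ)/def2-SVP raises the barrier, counted from the separated molecules, by 3.7 kcal/mol. And for the fourth, in electronic energy in the gas phase, the change from B3LYP-D3(BJ)/def2-SVP to ωB97X-D/6-311+G(d,p)//B3LYP-D3(BJ)/def2-SVP raises the barrier, counted from the separated molecules, by 5.4 kcal/mol.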